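`CO[B:8](OC)[CH2:3]/[CH:1]=[CH:7]/Cl.FC[CH:5]=[O:4]`

On seeing the structures, the forecaster thought of an allyl group moving from boron to an aldehyde carbon in one concerted event. The forecaster reasoned that a boat ring would align the two partial bonds less favourably. It reasoned that the chlorine on C7 would make matters worse near the forming carbon-carbon bond.

What might work in the opposite direction? The forecaster reasoned that the fluoromethyl group should draw electron density from C5 and lower its empty orbital. It expected the dimethoxy boron to be a reasonably Lewis acidic centre that would bind the oxygen readily. The forecaster judged these opposing effects and named a single barrier from the separated molecules, with zero-point correction included.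

What should the ring look like at its summit? The forecaster reasoned that the oxygen lone pair would fill the empty boron orbital before the carbon-carbon bond was substantially made. It expected B8-O4 to stand well along toward its product value and C7-C5 to be only partly made. The forecaster concluded that the transition state would be central between reactant and product.

Now to the molecules themselves. Partner A is `CO[B:8]([CH2:3]/[CH:1]=[CH:7]/Cl)OC`, which bears C1, C3, C7 and B8, and partner B is `[O:4]=[CH:5]CF`, which bears O4 and C5. The new bonds C7-C5 and B8-O4 form and C3-B8 breaks. Meanwhile C1-C3 rises to a double bond, while C7-C1 and O4-C5 each drop to a single bond. The reacting atoms make a ring of six atoms, in a boat.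

Which pairing of frontier orbitals lies closer in energy? For these two molecules, the gap from the HOMO of partner B to the LUMO of partner A at B3LYP-D3(BJ)/def2-SVP, 7.5 eV, is larger than the gap from the HOMO of partner A to the LUMO of partner B at B3LYP-D3(BJ)/def2-SVP, 5.1 eV.

How high is the climb? What follows is electronic energy with zero-point energy at ωB97M-V/def2-TZVP on geometries from B3LYP-D3(BJ)/def2-SVP in the gas phase wherever nothing else is named, with each barrier counted from the separated molecules. A first figure from the calculation is a barrier of 5.3 kcal/mol in electronic energy above the separated molecules at B3LYP-D3(BJ)/def2-SVP in the gas phase. The figure for the question at hand is a barrier of 14.9 kcal/mol in electronic energy with zero-point energy above the separated molecules at ωB97M-V/def2-TZVP//B3LYP-D3(BJ)/def2-SVP in the gas phase. The blind forecast of 19.0 kcal/mol for the barrier in electronic energy with zero-point energy above the separated molecules at ωB97M-V/def2-TZVP//B3LYP-D3(BJ)/def2-SVP in the gas phase was 4.1 kcal/mol too high.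

Where does the energy of the climb go? The electronic distortion energy of partner B at B3LYP-D3(BJ)/def2-SVP in the gas phase, 9.2 kcal/mol, is smaller than that of partner A, 40.5 kcal/mol. Next comes an electronic interaction energy of -44.3 kcal/mol between the two distorted partners at the transition state at B3LYP-D3(BJ)/def2-SVP in the gas phase. For the step as a whole, the computed result is a reaction energy of -41.2 kcal/mol in electronic energy with zero-point energy between the separate, relaxed molecules of the two sides at ωB97M-V/def2-TZVP//B3LYP-D3(BJ)/def2-SVP in the gas phase.

What are the lengths at the saddle point, a structure with a single imaginary frequency of 349i cm-1? The optimised structure has a C7-C5 distance of 2.24 Å at the transition state. The forecast of 2.30 Å for C7-C5 was 0.06 Å too long, which counts as a hit. At the boron end of the ring, the calculation places a B8-O4 distance of 1.57 Å. The forecast of 1.65 Å for B8-O4 was 0.08 Å too long, which counts as a hit. The third bond in question appears with a C3-B8 distance of 1.60 Å at the reactant end of the path and a C3-B8 distance of 1.79 Å at the transition state.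

One question remains: the look of the transition state. Bond orders are Wiberg bond orders in the IAO basis and charges are IAO charges, at B3LYP-D3(BJ)/def2-SVP. The three bonds that form or break stand at a bond order of 0.31 for C7-C5 at the transition state, a bond order of 0.68 for B8-O4 and a bond order of 0.64 for C3-B8. Around the ring, the calculation also has a bond order of 1.25 for C1-C3, a bond order of 1.51 for C7-C1 and a bond order of 1.41 for O4-C5. The three forming and breaking bonds have made 42% of their change in bond order on average. The blind forecast that the transition state would be central holds: this is a central transition state.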